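The forecaster thought first about what the drawing would demand of the two molecules. The reaction as drawn is `O=c1o[cH:5][cH:3][cH:8][c:9]1F.c1coc([C:4]#[CH:1])c1>>O=C1O[C@H:5]2[CH:3]=[CH:8][C@:9]1(F)[C:4](c1ccco1)=[CH:1]2`. The step drawn here, read from left to right, is a Diels-Alder reaction of a 2-pyrone with an alkyne. Partner A is `O=c1o[cH:5][cH:3][cH:8][c:9]1F`, which bears C3, C5, C8 and C9, and partner B is `[CH:1]#[C:4]c1ccco1`, which bears C1 and C4.

Read atom by atom, the six-membered ring of partner A holds C5, bonded to the ring oxygen, then C3 and C8, then C9, which carries the fluorine and is bonded to the carbonyl carbon. Partner B ends in a triple bond: C1 carries the hydrogen and C4 carries the furan ring. Two bonds form, C9-C4 and C5-C1. In the drawn product C8-C3 rises to a double bond, C9-C8 and C3-C5 drop to single bonds, and C4-C1 stands as a double bond. That much the drawing settles. It leaves three things open: how high the climb is, how long the two new contacts are at the saddle point, and where on the path that point stands.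

The forecaster reasoned that an alkyne would be a poorer partner than an alkene. The forecaster argued that the ring would have to give up some of its stabilisation. The forecaster thought, probably mistakenly, that fluorine on C9 would raise the cost of pyramidalising that carbon; fluorine usually lowers that cost. The forecaster guessed a figure for the barrier from the first two costs and this supposed third. The two new contacts were expected to differ. The forecaster reasoned that C9-C4 should lag with fluorine on one end and the furan ring on the other. The forecaster expected C5-C1 to be the shorter contact at the transition state. The forecaster guessed a distance for each. The forecaster judged that the transition state would be central.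

Those are expectations, and each needs a number to answer it. Before any height can be named, its terms must be fixed: what follows is enthalpy at M06-2X/def2-TZVP on geometries from B3LYP-D3(BJ)/def2-SVP in the gas phase wherever nothing else is named, with each barrier counted from the complex of the two partners. Is there a saddle point joining the two ends at all? The optimised structure has a single imaginary frequency of 503i cm-1, and the path has a single stage.

How high does that saddle point stand? For the climb the calculation gives a barrier in enthalpy above the complex of the two partners at M06-2X/def2-TZVP//B3LYP-D3(BJ)/def2-SVP in the gas phase that comes to 25.8 kcal/mol. The blind forecast of 26.0 kcal/mol for the barrier in enthalpy above the complex of the two partners at M06-2X/def2-TZVP//B3LYP-D3(BJ)/def2-SVP in the gas phase came out 0.2 kcal/mol too high, which counts as a hit. What separates the two ends of the path? The step has a reaction energy of -28.0 kcal/mol in enthalpy between the minima at the two ends of the path at M06-2X/def2-TZVP//B3LYP-D3(BJ)/def2-SVP in the gas phase.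

Now the geometry, one contact at a time. The saddle point has C9-C4 at 2.68 Å at the transition state. The forecast of 2.42 Å for C9-C4 came out 0.26 Å too short. The second contact comes out with C5-C1 at 1.96 Å. The forecast of 2.20 Å for C5-C1 came out 0.24 Å too long. A distance means little without its end point, and the two end points are C9-C4 at 1.54 Å at the product end of the path and C5-C1 at 1.51 Å.

Distances leave a question open: how much of each bond exists at that point? The charges are IAO charges and the bond orders are of Wiberg's kind, in the IAO basis, at B3LYP-D3(BJ)/def2-SVP. The saddle point carries C9-C4 with a bond order of 0.14 at the transition state and C5-C1 with a bond order of 0.48. Inside the ring it has C8-C3 with a bond order of 1.42, C9-C8 with a bond order of 1.43 and C3-C5 with a bond order of 1.30. Between the alkyne carbons stands C4-C1 with a bond order of 2.34. In what sequence do the forming bonds change? Along the path C5-C1 changes before C9-C4. The imaginary mode can be asked the same thing: of the stretching of the two forming bonds in the imaginary mode, C5-C1 makes up 90%, and of the stretching of the two forming bonds in the imaginary mode, C9-C4 makes up 10%.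

Which orbital pair lies closer in energy? The gap from the HOMO of partner B to the LUMO of partner A at B3LYP-D3(BJ)/def2-SVP, 4.2 eV, is smaller than the gap from the HOMO of partner A to the LUMO of partner B at B3LYP-D3(BJ)/def2-SVP, 5.9 eV. Does charge cross between the partners? Partner B has given up 0.06 e of charge at the transition state, and partner A has taken up 0.06 e of charge at the transition state.

One question remains, and it needs each bond's change counted from end to end. On that count C9-C4 has made 15% of its change in bond order at the transition state, and C5-C1 has made 48% of its change in bond order. Over the pair, the two forming bonds have made 32% of their change in bond order on average. Where on the path, then, does the saddle point stand? The blind forecast that the transition state would be central does not hold: the saddle point is early.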